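`C[S:6][O:1][CH2:7][C:4]#[C:3]C1OCCO1`

C3-S6 has to be made and C7-O1 has to be broken in `C[S:6][O:1][CH2:7][C:4]#[C:3]C1OCCO1>>C[S@:6](=[O:1])[C:3](C1OCCO1)=[C:4]=[CH2:7]`. The step drawn here, read from left to right, is a [2,3]-sigmatropic rearrangement of a propargylic sulfenate to an allenyl sulfoxide. The reactant is an open-chain sulfenate ester. Its S6 carries a methyl group and a single bond to O1, and O1 is bonded to the methylene carbon C7. C7 is attached to C4, one end of the C3-C4 triple bond. The other alkyne carbon, C3, bears a dioxolane ring, a five-membered ring of three carbons and two oxygens, through the ring carbon that lies between the two oxygens. The product is a sulfoxide carrying an allene chain. Its S6 is bonded to the methyl group, to O1 and to the ring-bearing carbon C3, and it is drawn with a defined configuration. O1 has no bond to carbon on this side. C7 is a terminal methylene carbon with two hydrogens, and C4, which bears no hydrogen, is the central allene carbon. C4-C7 rises to a double bond, and O1-S6 rises to a double bond. C3-C4, a triple bond in the reactant, is a double bond in the product. The two levels differ in how the energy is computed, not in the structures: the geometries are those of B3LYP-D3(BJ)/def2-SVP; each reaction energy is taken between the reactant and the product, each at its lowest located minimum; all energies are electronic energies in the gas phase. This step's reaction energy is -2.4 kcal/mol at M06-2X/def2-TZVP and -5.4 kcal/mol at ωB97M-V/def2-TZVP: the reaction energy shifts by -3.0 kcal/mol. Within the class, over 138 counted steps, the median shift is -2.6 kcal/mol and eight of ten fall between -3.4 kcal/mol and -1.9 kcal/mol; not among those counted, this step lies inside that span. With a further step of this class in hand, its reaction energy at M06-2X/def2-TZVP less 2.6 kcal/mol stands for the one at ωB97M-V/def2-TZVP, usually to within 0.8 kcal/mol, that span's farthest reach from its median; the margin is on the shift between the two levels alone, not on how accurate either level is. This step by the rule: -2.4 kcal/mol less 2.6 kcal/mol comes to -5.0 kcal/mol, where ωB97M-V/def2-TZVP gives -5.4 kcal/mol; the difference, 0.4 kcal/mol, is inside the margin; the rule aside, 3.0 kcal/mol separates the value at M06-2X/def2-TZVP from the value at ωB97M-V/def2-TZVP.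

How often such an estimate holds was counted on some computed cases of the class; for further cases it may hold less often.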